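Which bonds form and which break in each of two reactions? The first reaction is `[H]/[N:6]=[CH:9]/[C:12]1(C)C[CH:8]1C.[H][H]>>C[CH2:8]C/[C:12](C)=[CH:9]/[NH2:6]`. Two bonds form, C8-Ha and N6-Hb. Two bonds break, Hb-Ha and C8-C12. N6-C9 drops to a single bond, and C12-C9 rises to a double bond. At the transition state the reacting atoms form a ring of six atoms: N6, C9, C12, C8, Ha and Hb.

On the left of the drawing stand hydrogen, Hb-Ha, and an imine. The imine nitrogen N6 bears a hydrogen and is doubly bonded to C9. C9 bears a hydrogen of its own and is joined to C12, a carbon of a cyclopropane ring. The ring consists of three carbon atoms: C12, which bears a methyl group; C8, which bears a methyl group and a hydrogen; and an unlabelled methylene carbon that links the two. On the right of the drawing stands an open chain with no ring in it. C8 is now a methylene carbon, bonded to its methyl group and to the former ring methylene. C12 keeps its methyl group and that methylene neighbour, and it is now an alkene carbon. N6 bears two hydrogens, Hb among them, and C9 keeps its hydrogen. The product is an enamine: an amino group on a carbon-carbon double bond, where the starting side had a nitrogen-carbon double bond and a cyclopropane ring.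

The second reaction is `O[CH:2]=[CH2:14].C[C:1](C)=[CH:5]O>>C[C:1]1(C)[C@@H:2](O)[CH2:14][C@H:5]1O`. Two bonds form, C1-C2 and C5-C14, and no bond breaks outright. C1-C5 drops to a single bond, and C2-C14 drops to a single bond. At the transition state the reacting atoms form a ring of four atoms: C1, C2, C14 and C5.

The left of the drawing shows enols. In the unbranched enol a hydroxyl group stands on C2, which is doubly bonded to the terminal methylene carbon C14. In the branched enol C1 bears two methyl groups and is doubly bonded to C5, which bears a hydroxyl group and a hydrogen. The right of the drawing shows a cyclobutane with two hydroxyl groups. C1 bears the two methyl groups. C2 and C5, its neighbours in the ring, each bear a hydroxyl group, and C14 is the ring methylene bonded to both of them. The drawing of the product also fixes the configuration at C2 and at C5, two carbons that are stereocentres on the right alone.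

Each drawing stands for one reaction step, and what a drawing gives is connectivity. Read across, a ring is lost in the first reaction and a ring is gained in the second. The first product keeps a double bond, moved from nitrogen and carbon onto two carbons; the second product has no double bond left. Nitrogen is the sole heteroatom of the first reaction and oxygen that of the second, where the hydroxyl groups stay outside the bonds that change. The first product counts seven heavy atoms, the second eight. The pair differs in ring, in heteroatom and in substitution at once.

Set side by side in their drawings, one or more of the bonds that form or break in the first reaction end at a hydrogen atom, in the second reaction none does; both start from two molecules and end as one; the two are paired because their electronic barriers lie within 5.0 kcal/mol, their heavy atoms within three, they share no molecule and are not of one class.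

Hb ends on N6 and Ha ends on C8, at the two ends of the atom chain N6, C9, C12, C8. The hydroxyl hydrogens of the enols stay on their oxygen atoms, and every hydrogen on carbon stays on its carbon, through to the cyclobutane.

All barriers here stand at ωB97M-V/def2-TZVP on geometries from B3LYP-D3(BJ)/def2-SVP in the gas phase; each barrier is counted from the separated molecules. Zero-point and thermal terms come from a frequency calculation at B3LYP-D3(BJ)/def2-SVP, at 298.15 K.

The first reaction's barrier in kcal/mol: electronic energy 63.1; with zero-point energy 65.4; enthalpy 63.3; free energy (harmonic, 1 atm) 72.8; free energy (low modes after Grimme, 1 M) 70.9. The second reaction's barrier in kcal/mol: electronic energy 62.7; with zero-point energy 63.2; enthalpy 62.2; free energy (harmonic, 1 atm) 76.1; free energy (low modes after Grimme, 1 M) 74.3.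

At 298.15 K a move of the standard state from 1 atm to 1 M takes 1.9 kcal/mol (RT ln 24.46) off both free-energy barriers: two molecules become one saddle point in each reaction. Apart from the standard state, the last step moves the first reaction's barrier by about -0.1 and the second's by about +0.1 kcal/mol: the low modes' treatment after Grimme.

In electronic energy the two barriers lie within 1.0 kcal/mol of each other; in free energy (low modes after Grimme, 1 M) the second reaction's is the higher by 3.4 kcal/mol. Step by step, the first reaction's barrier less the second's changes by +1.8 with zero-point energy, by -1.1 on the way to enthalpy, by -4.4 on the way to free energy and by -0.1 kcal/mol in the last step: together -3.8 kcal/mol, from +0.4 kcal/mol in electronic energy to -3.4 kcal/mol in free energy (low modes after Grimme, 1 M); a plus raises the first reaction's barrier against the second's. Of the four steps the step to free energy moves the gap most; among pairs of this kind (a hydrogen at the changing bonds in one reaction alone; both from two molecules to one) chosen as this one is, computed alike, in which one step leads at all, it is that step in 42 of every 100; what the step to free energy gives, zero-point energy takes back in part. From enthalpy to free energy (harmonic, 1 atm) the second reaction's barrier shifts by +13.9 and the first reaction's by +9.5 kcal/mol; 4.4 kcal/mol lies between the two steps, and the higher one is the second reaction's. The first reaction's step from enthalpy to free energy (harmonic, 1 atm), +9.5 kcal/mol, by its parts: +8.3 from translation, +0.9 from rotation, +0.3 kcal/mol from vibrations. The second reaction's step from enthalpy to free energy (harmonic, 1 atm), +13.9 kcal/mol, by its parts: +10.7 from translation, +5.7 from rotation, -2.5 kcal/mol from vibrations. The gap between the two steps comes from the motion of whole molecules (translation and rotation), 7.2 kcal/mol; 2.8 kcal/mol of it is taken back by the vibrations; the larger of the two differences comes from the motion of whole molecules in 82 of 100 pairs of this kind in which this step leads. In 67 of 100 pairs of this kind the zero-point step is the lower where a hydrogen is among the atoms whose bonds form or break; in this pair it is the other way round; here every pair of the kind is counted, whichever step leads, and only the two zero-point steps are compared.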